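`C[Se@@:1](=[O:2])[CH:9]1CC(C#N)(C#N)[CH2:8]1`

I start at the selenium. Se1 carries a methyl group, the doubly bonded O2 and the ring carbon C9. C9 belongs to a four-membered ring of carbons. Its ring neighbour C8 carries H8, and C8 is also bonded to the ring carbon with the two cyano groups. The other neighbour of C9 is the ring's methylene. That is all the drawing shows me, so now I write the step down: `C[Se@@:1](=[O:2])[CH:9]1CC(C#N)(C#N)[CH2:8]1>>C[Se:1][OH:2].N#CC1(C#N)C[CH:9]=[CH:8]1`.

I read the changes off both sides. H8-O2 forms. H8-C8 and C9-Se1 break. C8-C9 rises to a double bond, and Se1-O2 drops to a single bond. The four-membered ring survives on the right-hand side.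

The step drawn here, read from left to right, is a selenoxide syn elimination.

The saddle point and the minima on both sides were optimised at B3LYP-D3(BJ)/def2-SVP. At the saddle point the reacting atoms Se1, O2, H8, C8 and C9 form a ring of five atoms. Every other level I take up is a single point on those same structures.

Three questions now. How high is the barrier? What is the energy of the whole step? How far do those numbers differ from level to level?

Here the level is B3LYP-D3(BJ)/def2-SVP in the gas phase, energies are told in electronic energy and a barrier is measured from the reactant at its lowest located minimum, save where something else is named. The calculation gives a barrier of 20.2 kcal/mol at B3LYP-D3(BJ)/def2-SVP in the gas phase, in electronic energy, above the reactant at its lowest located minimum. For the whole step I note a reaction energy of 9.1 kcal/mol at B3LYP-D3(BJ)/def2-SVP in the gas phase, in electronic energy, between the separate, relaxed molecules of the two sides.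

That is my reference. I keep the basis set first. This single point yields a barrier of 19.7 kcal/mol at B3LYP/def2-SVP//B3LYP-D3(BJ)/def2-SVP in the gas phase, in electronic energy, above the reactant at its lowest located minimum. The whole step comes out as a reaction energy of 1.6 kcal/mol at B3LYP/def2-SVP//B3LYP-D3(BJ)/def2-SVP in the gas phase, in electronic energy, between the separate, relaxed molecules of the two sides. Set against B3LYP-D3(BJ)/def2-SVP, B3LYP/def2-SVP//B3LYP-D3(BJ)/def2-SVP moves the barrier, counted from the reactant at its lowest located minimum, by 0.5 kcal/mol: the two values count as about the same; both barriers are in electronic energy in the gas phase.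

I change the basis set next and keep the functional. The saddle point now stands at a barrier of 23.8 kcal/mol at B3LYP-D3(BJ)/def2-TZVP//B3LYP-D3(BJ)/def2-SVP in the gas phase, in electronic energy, above the reactant at its lowest located minimum. For the whole step I write down a reaction energy of 9.2 kcal/mol at B3LYP-D3(BJ)/def2-TZVP//B3LYP-D3(BJ)/def2-SVP in the gas phase, in electronic energy, between the separate, relaxed molecules of the two sides. Set against B3LYP-D3(BJ)/def2-SVP, B3LYP-D3(BJ)/def2-TZVP//B3LYP-D3(BJ)/def2-SVP raises the barrier, counted from the reactant at its lowest located minimum, by 3.6 kcal/mol; both barriers are in electronic energy in the gas phase.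

Now I go back to the reference basis set with a new functional. Computed on the same structures, the step has a barrier of 24.7 kcal/mol at ωB97X-D/def2-SVP//B3LYP-D3(BJ)/def2-SVP in the gas phase, in electronic energy, above the reactant at its lowest located minimum. Its energy overall is a reaction energy of 8.7 kcal/mol at ωB97X-D/def2-SVP//B3LYP-D3(BJ)/def2-SVP in the gas phase, in electronic energy, between the separate, relaxed molecules of the two sides. Set against B3LYP-D3(BJ)/def2-SVP, ωB97X-D/def2-SVP//B3LYP-D3(BJ)/def2-SVP raises the barrier, counted from the reactant at its lowest located minimum, by 4.5 kcal/mol; both barriers are in electronic energy in the gas phase.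

One level remains, a change of functional and of basis set at once. The single point there yields a barrier of 26.7 kcal/mol at M06-2X/def2-TZVP//B3LYP-D3(BJ)/def2-SVP in the gas phase, in electronic energy, above the reactant at its lowest located minimum. The step as a whole has a reaction energy of 7.4 kcal/mol at M06-2X/def2-TZVP//B3LYP-D3(BJ)/def2-SVP in the gas phase, in electronic energy, between the separate, relaxed molecules of the two sides. Set against B3LYP-D3(BJ)/def2-SVP, M06-2X/def2-TZVP//B3LYP-D3(BJ)/def2-SVP raises the barrier, counted from the reactant at its lowest located minimum, by 6.5 kcal/mol; both barriers are in electronic energy in the gas phase.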